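Start with the drawings. `CC[C:7]#[N+:6][N-:9]C` and `C[N-:9][N+:6]#[C:7]C(F)(F)F` are built on the same three-atom chain, C7, N6 and N9, with a methyl group on N9. The one thing that differs is the group on C7, ethyl in one and trifluoromethyl in the other. The partner in both is `[CH:4]1=[CH:8]C1`, with its double bond between C8 and C4 and a ring methylene joining those two carbons. C7 is itself a reacting atom, so the change sits directly on a carbon that gains a bond. The three fluorine atoms stand one atom away from it, on the carbon attached to C7. C7-C8 forms, N9-C4 forms, C7-N6 drops to a double bond, and C8-C4 drops to a single bond. A new ring of five atoms closes, fused to the three-membered ring of the partner. The ethyl case gives `CCC1=NN(C)[C@H]2C[C@@H]12` and the trifluoromethyl case gives `CN1N=C(C(F)(F)F)[C@H]2C[C@H]21`.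

From the structures alone, the forecaster reasoned that the trifluoromethyl group would pull the frontier orbitals of the chain down. It expected this pull to strengthen the interaction between the filled orbital of the alkene and the empty orbital of the chain. The ethyl group was expected to do the opposite and push charge into the chain. The forecaster argued that the chain would have to bend at C7 and N6 to reach the cyclic transition state, and that less distortion energy would be spent with trifluoromethyl on C7. The forecaster concluded that the trifluoromethyl member would have the lower barrier, and it guessed a size for the gap.

What follows is electronic energy at ωB97M-V/def2-TZVP on geometries from B3LYP-D3(BJ)/def2-SVP in the gas phase wherever nothing else is named, with each barrier counted from the separated molecules. Now the barriers. The blind forecast that the trifluoromethyl member would have the lower barrier does not hold: the barrier in electronic energy above the separated molecules at ωB97M-V/def2-TZVP//B3LYP-D3(BJ)/def2-SVP in the gas phase for the ethyl member, 1.1 kcal/mol, is lower than that for the trifluoromethyl member, 2.3 kcal/mol. Side by side, the barrier in electronic energy above the separated molecules at ωB97M-V/def2-TZVP//B3LYP-D3(BJ)/def2-SVP in the gas phase of the ethyl member lies 1.2 kcal/mol below that of the trifluoromethyl member. For the size of that gap, the blind forecast of 2.5 kcal/mol for the gap by which the trifluoromethyl member would lie below the other, both barriers taken in electronic energy above the separated molecules at ωB97M-V/def2-TZVP//B3LYP-D3(BJ)/def2-SVP in the gas phase, came out 3.7 kcal/mol too large.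

Next come the transition states, taken bond by bond. Bond orders are Wiberg bond orders in the IAO basis, at B3LYP-D3(BJ)/def2-SVP. The question starts at C7-C8, the bond at the changed carbon, and moves to N9-C4 at the opposite end of the chain. The two members are about the same in the C7-C8 distance, the N9-C4 distance, the share of its change in bond order that C7-C8 has made and the share of its change in bond order that N9-C4 has made, all at the transition state. Within each member, the two forming bonds can be set against each other: at the transition state of the ethyl member, C7-C8 and N9-C4 are about equally far along, and at the transition state of the trifluoromethyl member, C7-C8 and N9-C4 are about equally far along. As for the place of the saddle point along the path, the transition state is early in both members.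

Both members end at a fused ring system. The reaction energy in electronic energy between the separate, relaxed molecules of the two sides at ωB97M-V/def2-TZVP//B3LYP-D3(BJ)/def2-SVP in the gas phase for the trifluoromethyl member, -100.1 kcal/mol, is lower than that for the ethyl member, -96.6 kcal/mol. A second pair of barriers closes the comparison: the barrier in electronic energy above the separated molecules at B3LYP-D3(BJ)/def2-SVP in the gas phase for the trifluoromethyl member, -1.3 kcal/mol, and that for the ethyl member, -1.8 kcal/mol, are about the same.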